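`[N-:9]=[N+:5]=[O:4].C[C:6]#[C:2]c1ccoc1`

What happens when nitrous oxide meets this alkyne, and what barrier does the step carry? Let us start at the saddle point, where the reacting atoms form a ring of five, O4, N5, N9, C6 and C2, all of them labelled in the reaction as drawn: `[N-:9]=[N+:5]=[O:4].C[C:6]#[C:2]c1ccoc1>>C[c:6]1[n:9][n:5][o:4][c:2]1-c1ccoc1`. As drawn, from left to right, this step is a 1,3-dipolar cycloaddition of nitrous oxide to an alkyne.

Take the two molecules in turn. Nitrous oxide, `[N-:9]=[N+:5]=[O:4]`, is an open chain of three atoms: N9 at one end carries the formal negative charge, N5 in the middle carries the formal positive charge, and O4 stands at the other end, with a double bond drawn on each side of N5. The alkyne, `C[C:6]#[C:2]c1ccoc1`, has a triple bond between C6 and C2; a methyl group sits on C6 and a furan ring sits on C2. Two bonds form: O4-C2 forms between the oxygen end of the chain and the carbon with the furan ring, and N9-C6 forms between the nitrogen end and the carbon with the methyl group. The drawn double bonds O4-N5 and N5-N9 and the drawn triple bond C2-C6 all become bonds of the new ring in `C[c:6]1[n:9][n:5][o:4][c:2]1-c1ccoc1`, which carries no formal charges; there C6 bears the methyl group and C2 the furan ring.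

B3LYP-D3(BJ)/def2-SVP, gas phase, for energies, geometries and harmonic frequencies alike; in this class two molecules meet at the saddle point, and both barriers count from the separated molecules. No vibration is ever at rest; what all of them keep at absolute zero is the zero-point energy, and its change enters the barrier. On this step a correction of +0.7 kcal/mol links the electronic barrier, 24.4 kcal/mol, to the barrier with zero-point energy, 25.1 kcal/mol. Over 119 counted steps of the class: a median correction of +0.6 kcal/mol, +0.5 kcal/mol to +0.7 kcal/mol for four in five; this step's correction lies at the upper end of that range. Add 0.6 kcal/mol to a further step's electronic barrier to estimate its barrier with zero-point energy; of the class's counted steps at least four in five lay within the margin, 0.1 kcal/mol. For this step the sum is 25.0 kcal/mol, the computed barrier 25.1 kcal/mol: a gap of 0.1 kcal/mol, inside the margin.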